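Take `C1C[C:3]([CH3:6])=[C:8]([N-:7][N+:9]#[C:1]C2OCCO2)C1>>C1C[C:3](=[CH2:6])/[C:8](=[N:7]\[N:9]=[CH:1]\C2OCCO2)C1`: what is its barrier at two levels of theory, and what do I allow for on a next step of its class?

Start with the bonds that have to be made and broken: H6-C1 forms and H6-C6 breaks. As drawn, from left to right, this step is a [1,6] shift of hydrogen from a methyl group, cis to the dipole on the far carbon of the vinyl group, to the nitrile carbon of an N-vinyl nitrile imine, giving an azine. This shift is one of two rival steps of this nitrile imine, and this calculation does not show it to beat the other, ring closure to a 4H-pyrazole.

Now look at the reactant. N7 bears the formal negative charge and N9 the formal positive charge, and N9 is triple-bonded to C1. N7 is joined to C8, a member of a five-membered carbocycle. C8 is double-bonded to its ring neighbour C3, and C3 bears the methyl group C6, which holds H6. Beyond N9, the receiving carbon C1 bears one substituent: a dioxolane, a five-membered ring of three carbons and two oxygens, attached through the carbon between its oxygens.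

In the product, an azine with no formal charges, C6-C3 rises to a double bond, which makes C6 a methylene end on the ring. C8-N7 rises to a double bond and C3-C8 drops to a single bond. N9-C1 is drawn double, and C1 now bears the former H6 beside the dioxolane.

Gas phase, electronic energies, barriers from the reactant at its lowest located minimum; the geometries come from B3LYP-D3(BJ)/def2-SVP. At M06-2X/def2-TZVP this step's barrier is 30.1 kcal/mol, at ωB97M-V/def2-TZVP 28.3 kcal/mol: a move by -1.8 kcal/mol. Computed alike, 99 steps of its class show a median move of -1.9 kcal/mol; eight of ten moves range from -3.8 kcal/mol to -1.4 kcal/mol: this step lies inside that span. Take the barrier at M06-2X/def2-TZVP of a next step computed alike and add the median of its class; the barrier at ωB97M-V/def2-TZVP should lie within 1.9 kcal/mol of that: of the steps counted, eight of ten or more bear that out. Taken as it is, this step's barrier at M06-2X/def2-TZVP misses the one at ωB97M-V/def2-TZVP by 1.8 kcal/mol; the sum with the median, 28.2 kcal/mol, is 0.1 kcal/mol off, within the allowance. The 99 steps counted include this step.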